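Let us write the step on the board and name the two molecules: `Clc1cccc([N:1]=[N+:8]=[N-:6])c1.N#CC[CH:5]=[CH2:4]>>N#CC[C@@H:5]1[N:6]=[N:8][N:1](c2cccc(Cl)c2)[CH2:4]1`; partner A is `[N-:6]=[N+:8]=[N:1]c1cccc(Cl)c1`, which bears N1, N6 and N8, and partner B is `[CH2:4]=[CH:5]CC#N`, which bears C4 and C5.

On seeing these structures the forecaster reasoned that partner B carried no conjugating acceptor. The forecaster thought the cyanomethyl group too remote to do more than pull the orbitals of partner B down slightly by induction. The forecaster reasoned that this pull would help the highest occupied orbital of partner A meet the lowest unoccupied orbital of partner B only modestly. The chloro substituent on the aryl ring should withdraw mildly and bring the orbitals of partner A down a little. The forecaster expected a barrier like that of an uncatalysed aryl azide meeting a simple alkene.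

The step drawn here, read from left to right, is a 1,3-dipolar cycloaddition of an azide to an alkene.

Let us read the drawing slowly before we go on. N1 carries the aryl ring, and N8 stands between N1 and N6. C4 is the methylene end of the double bond, and C5 bears the cyanomethyl group. N1-C4 forms and N6-C5 forms, and these two new bonds close a ring of five atoms: C4, C5, N6, N8 and N1. In the product C4-C5 drops to a single bond, and so does N1-N8.

What about the lengths of the two new bonds at the top of the climb? The forecaster expected N1-C4 at the terminal carbon to be the shorter and more advanced of the two. N6-C5 at the internal carbon should trail it. The forecaster pictured both new bonds still long at that point. It pictured both partners only partly distorted there. The forecaster concluded that the transition state would be a central one, midway along the path.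

Now we turn to the calculation, and we fix the convention once: unless the sentence names something else, read every energy as electronic energy at ωB97M-V/def2-TZVP on geometries from B3LYP-D3(BJ)/def2-SVP in the gas phase and every barrier as measured from the separated molecules.

We begin with the frontier orbitals, where the calculation places the HOMO of partner A at -6.6 eV at B3LYP-D3(BJ)/def2-SVP and the LUMO of partner A at -1.4 eV at B3LYP-D3(BJ)/def2-SVP. Partner B answers with the HOMO of partner B at -7.7 eV at B3LYP-D3(BJ)/def2-SVP and the LUMO of partner B at -0.2 eV at B3LYP-D3(BJ)/def2-SVP. Let us cross the two pairs on the board. The gap from the HOMO of partner A to the LUMO of partner B at B3LYP-D3(BJ)/def2-SVP, 6.4 eV, and the gap from the HOMO of partner B to the LUMO of partner A at B3LYP-D3(BJ)/def2-SVP, 6.4 eV, are about the same.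

How high is the climb? For the step we have drawn, the calculation arrives at an 18.3 kcal/mol barrier at ωB97M-V/def2-TZVP//B3LYP-D3(BJ)/def2-SVP in the gas phase, in electronic energy, above the separated molecules. The blind forecast of 22.0 kcal/mol for the barrier in electronic energy above the separated molecules at ωB97M-V/def2-TZVP//B3LYP-D3(BJ)/def2-SVP in the gas phase came out 3.7 kcal/mol too high.

And what lies at the far side of that climb? Between the two ends of the step we write down a -31.4 kcal/mol reaction energy at ωB97M-V/def2-TZVP//B3LYP-D3(BJ)/def2-SVP in the gas phase, in electronic energy, between the separate, relaxed molecules of the two sides.

Let us go back to the top of the climb and take the two new bonds one at a time. The optimised structure has N1-C4 measuring 2.13 Å at the transition state. The forecast of 2.12 Å for N1-C4 came out 0.01 Å too short, which counts as a hit. In the finished ring we find N1-C4 measuring 1.46 Å at the product end of the path.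

The next bond to ask about closes the ring on the other side. Here the optimised structure has N6-C5 measuring 2.13 Å at the transition state. As for this distance, the forecast of 2.30 Å for N6-C5 came out 0.17 Å too long. The finished ring gives N6-C5 measuring 1.49 Å at the product end of the path.

Let us set the two distances side by side on the board. N1-C4 at the transition state, 2.13 Å, and N6-C5, 2.13 Å, are about the same.

Distances are only one way of looking at the structure, so we now bring in electron counts. Throughout this part, by bond order is meant the Wiberg bond order in the IAO basis, by charge the IAO charge, at B3LYP-D3(BJ)/def2-SVP. The bond order of N1-C4 at the transition state, 0.34, and that of N6-C5, 0.37, are about the same. The bonds that the two molecules brought with them stand at a bond order of 1.39 for N1-N8 at the transition state, a bond order of 1.54 for C4-C5 and a bond order of 2.09 for N6-N8. Over the whole path, along the path the bonds change in one stage.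

What do the four ring-closing atoms carry? We take each atom at both places, so that every charge has its reference beside it. On the aryl side we read N1 with a charge of -0.25 e at the reactant end of the path and N1 with a charge of -0.17 e at the transition state. Its carbon counterpart gives C4 with a charge of -0.29 e at the reactant end of the path and C4 with a charge of -0.25 e at the transition state. At the other end of the dipole we have N6 with a charge of -0.17 e at the reactant end of the path and N6 with a charge of -0.16 e at the transition state. The carbon facing it has C5 with a charge of -0.12 e at the reactant end of the path and C5 with a charge of -0.14 e at the transition state.

How much charge has crossed between the two molecules? Partner A has taken up 0.04 e of charge at the transition state, and partner B has given up 0.04 e of charge at the transition state.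

One question remains on the board: how far along the path does the saddle point stand? N1-C4 has covered 35% of the way to its product bond order at the transition state, and N6-C5 has covered 37% of the way to its product bond order. On average the two forming bonds stand at 36% of their change in bond order. The blind forecast that the transition state would be central does not hold: the transition state is early.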